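Groups at the reacting atoms, read off the drawing `CN1[CH2:6][CH:5]=[C:1](O[Si](C)(C)C)[CH2:8]1>>Cn1[cH:6][cH:5][c:1](O[Si](C)(C)C)[cH:8]1.[H][H]`: the ring nitrogen carries a methyl group and is bonded to C6 and C8, and each of these two carbons is a methylene. The step drawn here, read from left to right, is a loss of dihydrogen from a five-membered ring (a 1,4-elimination across the ring). The reactant `CN1[CH2:6][CH:5]=[C:1](O[Si](C)(C)C)[CH2:8]1` has a five-membered ring made of the nitrogen, C6, C5, C1 and C8, with its one double bond at C5-C1. C6 is bonded to C5, which carries one hydrogen. C8 is bonded to C1, which carries a trimethylsilyloxy group: oxygen on C1, silicon on that oxygen, three methyl groups on the silicon. H6 comes off C6 and H8 comes off C8, so H6-C6 breaks, C8-H8 breaks, and H6-H8 forms, which makes the dihydrogen `[H][H]`. New in the ring product `Cn1[cH:6][cH:5][c:1](O[Si](C)(C)C)[cH:8]1` are its two double bonds: C6-C5 rises to a double bond, C1-C8 rises to a double bond, and C5-C1 drops to a single bond. C6 and C8 now bear one hydrogen each. Gas phase, electronic energies, barriers from the reactant at its lowest located minimum; the geometries come from B3LYP-D3(BJ)/def2-SVP. This step's barrier is 51.0 kcal/mol at M06-2X/def2-TZVP and 50.0 kcal/mol at ωB97M-V/def2-TZVP: it moves by -1.0 kcal/mol. Over 266 steps of the class, computed alike, that change has a median of -1.1 kcal/mol; its middle eight tenths run from -1.7 kcal/mol to -0.9 kcal/mol: this step lies inside that span. What carries over to a next step computed alike is the barrier at M06-2X/def2-TZVP plus the class's median, with an allowance of 0.6 kcal/mol, as an estimate of the barrier at ωB97M-V/def2-TZVP: for eight of ten or more of the counted steps the allowance was enough. This step itself: 51.0 kcal/mol at M06-2X/def2-TZVP against 50.0 kcal/mol at ωB97M-V/def2-TZVP, 1.0 kcal/mol apart; with the median added 49.9 kcal/mol, 0.1 kcal/mol apart: within the allowance. This step is one of the 266 steps counted.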